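What the forecaster could see was the drawing of the step, the bonds marked to change, and the level and medium of the calculation to come. What it could not see was any number: neither an energy, nor a length, nor a bond order. The drawing is this: `CCS[C@H]1C[C@@H:9]2[N:4]=[N:6][C@H:3]1[CH:2]=[N:5]2>>CCS[C@H]1C[CH:9]=[N:5][CH:2]=[CH:3]1.[N:6]#[N:4]`.

What does the drawing hold? On the left stands a bicyclic molecule in which C3 and C9 are joined by three bridges of two atoms each. One bridge is N6 and N4, doubly bonded to each other. Another is C2 and N5, also joined by a double bond. The third is a methylene group and the carbon that carries the ethylthio group, and that carbon is bonded to C3. On the right stand a six-membered ring and dinitrogen. C3-N6 and N4-C9 break, and N6 and N4 leave as dinitrogen. In the ring, C3-C2 rises to a double bond, N5-C2 drops to a single bond and C9-N5 rises to a double bond; in the departing unit, N6-N4 rises to a triple bond.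

As drawn, from left to right, this step is a retro-Diels-Alder loss of dinitrogen from the bridged adduct of an azine and an alkene or allene.

What should the step cost, and where should its transition state lie? The forecaster reasoned that dinitrogen was a very stable fragment to lose. It concluded that the step should release much energy and that the transition state should sit early on the path. It argued that two bonds must stretch at once against a rigid frame, and that the conjugation emerging in the ring should ease the climb.

How should the two breaking bonds differ? The forecaster reasoned, mistakenly, that electron deficiency developing at C3 would be stabilized by the carbon-nitrogen double bond on C2, which is an electron acceptor when attached through its carbon. It expected delocalization through N5 to be less favorable at C9, a ranking that is probably reversed, since electron deficiency there would be shared with a carbon rather than with nitrogen. The forecaster expected C3-N6 to be the longer of the two at the transition state.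

Now the calculation. The setting, unless another is named: electronic energy, ωB97M-V/def2-TZVP//B3LYP-D3(BJ)/def2-SVP, the gas phase, with a barrier measured from the reactant at its lowest located minimum.

What does the step release? The overall balance of the step is a reaction energy of -34.8 kcal/mol at ωB97M-V/def2-TZVP//B3LYP-D3(BJ)/def2-SVP in the gas phase, in electronic energy, between the separate, relaxed molecules of the two sides.

And how high is the climb? The calculation finds a barrier of 11.3 kcal/mol at ωB97M-V/def2-TZVP//B3LYP-D3(BJ)/def2-SVP in the gas phase, in electronic energy, above the reactant at its lowest located minimum. The blind forecast of 34.0 kcal/mol for the barrier in electronic energy above the reactant at its lowest located minimum at ωB97M-V/def2-TZVP//B3LYP-D3(BJ)/def2-SVP in the gas phase lies 22.7 kcal/mol over the calculated value.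

What kind of path leads over that top? The path runs in one stage, and the saddle point has a single imaginary frequency of 498i cm-1. C3-N6 makes up 53% of the stretching of the two breaking bonds in the imaginary mode, and N4-C9 makes up 47% of the stretching of the two breaking bonds in the imaginary mode.

How long are the breaking bonds at the saddle point? The structures along the path give a C3-N6 distance of 1.52 Å at the reactant end of the path and a C3-N6 distance of 1.87 Å at the transition state. The forecast of 2.20 Å for C3-N6 is 0.33 Å longer than the calculated value.

The bond at the other end of the bridge comes next. Here the path holds an N4-C9 distance of 1.51 Å at the reactant end of the path and an N4-C9 distance of 1.76 Å at the transition state. The forecast of 2.05 Å for N4-C9 is 0.29 Å longer than the calculated value.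

How far along the path, then, does the transition state stand? By bond order is meant the Wiberg bond order in the IAO basis, by charge the IAO charge, at B3LYP-D3(BJ)/def2-SVP. The optimised structure has a C3-N6 bond order of 0.56 at the transition state and an N4-C9 bond order of 0.61. Inside the departing unit the calculation has an N6-N4 bond order of 2.32. In the ring it has a C3-C2 bond order of 1.25, a C9-N5 bond order of 1.25 and an N5-C2 bond order of 1.58. C3-N6 has made 40% of its change in bond order, and N4-C9 has made 34% of its change in bond order. On average the two breaking bonds stand at 37% of their change in bond order. The blind forecast that the transition state would be early holds: the transition state is early.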